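`[Cl:9][C:3][Cl:4].Fc1ccccc1[C:8]#[C:1]c1ccccc1`

Two chlorines sit on the reacting carbon C3 of the one molecule, a plain phenyl ring sits on C1 of the other, and on C8 sits a phenyl ring that carries a fluorine on the ring carbon next to its point of attachment: `[Cl:9][C:3][Cl:4].Fc1ccccc1[C:8]#[C:1]c1ccccc1>>Fc1ccccc1[C:8]1=[C:1](c2ccccc2)[C@:3]1([Cl:9])[Cl:4]`. As drawn, from left to right, this step is an addition of a singlet carbene to an alkyne (a cyclopropene forms). The carbene is dichlorocarbene, `[Cl:9][C:3][Cl:4]`: C3 holds its two chlorines, Cl9 and Cl4, and nothing else, no hydrogen and no carbon. The alkyne, `Fc1ccccc1[C:8]#[C:1]c1ccccc1`, has one aryl group on each end of its triple bond, and those two ends are C8 and C1. Neither alkyne carbon bears a hydrogen. The two ends differ as drawn: the fluorine lies on the ring attached to C8, and the ring attached to C1 has no substituent at all. The fluorine is not one of the reacting atoms, and no bond to it changes; the same goes for the bonds within the two aryl rings. Two bonds form, C3-C8 and C3-C1, both running from the one carbene carbon to the two alkyne carbons. The triple bond C8-C1 drops to a double bond. Cl9-C3 and C3-Cl4 are drawn as single bonds on both sides of the arrow. New in the product is a ring of three carbons, C1, C3 and C8, with a double bond in it; C3 now bears two chlorines and two ring bonds, C8 the fluorinated aryl group and C1 the phenyl group. Counted from the complex of the two partners: electronic energies, gas phase, geometries from B3LYP-D3(BJ)/def2-SVP throughout. A complex of the two molecules lies 4.2 kcal/mol below them at M06-2X/def2-TZVP, and the saddle point 1.8 kcal/mol below them: counted from the separated molecules the barrier would be negative, so the barriers here count from the complex. +0.4 kcal/mol: by so much this step's barrier moves from M06-2X/def2-TZVP, 2.4 kcal/mol, to ωB97M-V/def2-TZVP, 2.8 kcal/mol. Among the 111 steps of its class computed alike the median move is +0.9 kcal/mol; between +0.4 kcal/mol and +1.6 kcal/mol lie eight of ten: this step lies at the lower edge of that span. In eight of ten or more of these steps the class's median, added to the barrier at M06-2X/def2-TZVP, gave the barrier at ωB97M-V/def2-TZVP to within 0.7 kcal/mol: on a next step of the class computed alike allow for that much. For this step the sum is 3.3 kcal/mol and the barrier at ωB97M-V/def2-TZVP 2.8 kcal/mol: 0.5 kcal/mol apart, within the allowance; without the median added the miss is 0.4 kcal/mol; this step is itself among the 111 steps counted.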